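Question: which bonds change in the step below, how far and in which direction is its barrier corrected, and what margin belongs on a further step of its class?

In `[H]/N=C\[N:9](N)[O:6][CH:2](C)C>>[H]/N=C\[N+:9](N)([O-:6])[CH:2](C)C` the reacting carbon C2 is the branching carbon of an isopropyl group: it carries two methyl groups and one hydrogen, and its fourth bond runs to O6. The oxygen O6 has two neighbours, C2 and N9, and N9 also bears an amino group and an imine group joined through its carbon, whose double bond runs to a nitrogen carrying hydrogen.

This step is classed by the bonds that change in it: a carbon-nitrogen bond forms and a carbon-oxygen bond breaks; the other members are steps that start from one molecule, taken from two public data sets and computed anew, that share this pattern. The sorting looks at the changing bonds and at which of them share an atom, at nothing beyond in the molecule; the members hold up to 10 non-hydrogen atoms.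

The reactant is a neutral molecule with three single bonds at N9 and formal charges on none of its atoms. C2 and N9 are unbonded in it, and the oxygen O6 bridges them, so the two atoms that must become bonded are both neighbours of that one oxygen. In this step C2-O6 breaks and the new bond C2-N9 forms, and C2 is the atom shared by both changes. The product is drawn with separated charges: C2 now has N9 as its fourth neighbour in place of O6, N9 bears four substituents and a formal positive charge, and O6, bonded to N9 alone, bears a formal negative charge.

In this class one molecule passes through the saddle point; its barriers here are measured from the minimum at the reactant end of the path, at B3LYP-D3(BJ)/def2-SVP, on that level's own geometries and harmonic frequencies, the gas ideal at 1 atm, 298.15 K. To reach a free energy of activation the electronic barrier is corrected for zero-point energy, for thermal enthalpy and, through minus the temperature times its change, for entropy. The electronic barrier of this step, 71.1 kcal/mol, becomes 69.6 kcal/mol in free energy: the correction amounts to -1.5 kcal/mol. Over 111 counted steps of the class: a median correction of -1.6 kcal/mol, -2.4 kcal/mol to -0.5 kcal/mol for four in five; this step's correction lies inside that range. An estimate for a further step of the class: its electronic barrier with 1.6 kcal/mol taken off, give or take 1.1 kcal/mol; at least four counted steps in five bear that out. On this step the rule predicts 69.5 kcal/mol, the calculation finds 69.6 kcal/mol, 0.1 kcal/mol away, inside the margin.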